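On seeing the structures, the forecaster thought of a molecule falling apart in one move. The starting material is `CC(C(N)=O)C(O)C(N)=O`, and the labelled reaction reads `CC(C(N)=O)[CH:6]([OH:2])[C:3](N)=O>>[H]/[O+:2]=[C-:6]\C(C)C(N)=O.N[CH:3]=O`. Reading the drawing: C6 bears the hydroxyl oxygen O2, the hydrogen H6 and the amide carbon C3. C6-C3 breaks, C6-H6 breaks, and C3-H6 forms. C3 leaves with H6 as `NC=O`, and what stays is `[H]/[O+:2]=[C-:6]\C(C)C(N)=O`, in which C6 keeps two neighbours, O2 and the carbon that bears the methyl group and the second amide group.

The forecaster reasoned that H6 would slide across from C6 onto the carbonyl carbon C3 as a hydride. It pictured the fragment left behind as a hydroxycarbene. The forecaster argued that a strong carbon-carbon bond would be traded for a weaker bond to hydrogen (a mistake, as the new bond to hydrogen is the stronger of the two), and that the hydroxyl lone pair should help the two-bonded carbon only modestly (probably also a mistake, as such a lone pair stabilises a carbene strongly). From this the forecaster inferred that the transition state should look like the products. The forecaster concluded that C6-C3 should then be stretched close to where the two carbons have mostly let go of each other. It reasoned that H6 should be over the midpoint of its transfer, with C3-H6 expected to be still somewhat stretched against a normal bond to hydrogen. The methyl group and the second amide group were thought to be spectators. For the barrier, the forecaster reasoned that it would have to cover the cost of making the products, and that the three-centre transfer going on alongside the cleavage should add something on top.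

Now to the optimised structures, geometry first. The carbon-carbon bond starts as C6-C3 at 1.53 Å at the reactant end of the path, and at the saddle point the calculation has C6-C3 at 2.44 Å at the transition state. On that distance, the forecast of 2.15 Å for C6-C3 was 0.29 Å too short. The hydrogen comes next: the saddle point shows C3-H6 at 1.43 Å, against C3-H6 at 1.11 Å at the product end of the path. The blind forecast of 1.35 Å for C3-H6 at the transition state was 0.08 Å too short, which counts as a hit. The old bond to the hydrogen stands as C6-H6 at 1.11 Å at the reactant end of the path and C6-H6 at 1.26 Å at the transition state.

How far has each bond come along? A word on terms: by bond order is meant the Wiberg bond order in the IAO basis, by charge the IAO charge, at B3LYP-D3(BJ)/def2-SVP. In these terms C6-C3 has made 62% of its change in bond order at the transition state, while C3-H6 has made 39% of its change in bond order. For the bond that gives up the hydrogen, C6-H6 has made 38% of its change in bond order. H6 is thus short of the midpoint of its transfer, not over it as the forecaster had guessed. Over all of them, the three forming and breaking bonds have made 46% of their change in bond order on average. As to where the saddle point lies on the path, the blind forecast that the transition state would be late does not hold: the transition state is central. The bond to oxygen is worth a look as well, and the computed structure has C6-O2 with a bond order of 1.22 at the transition state.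

That leaves the energy. The convention: what follows is electronic energy at ωB97M-V/def2-TZVP on geometries from B3LYP-D3(BJ)/def2-SVP in the gas phase wherever nothing else is named, with each barrier counted from the minimum at the reactant end of the path. The products come out with a reaction energy in electronic energy between the minima at the two ends of the path at ωB97M-V/def2-TZVP//B3LYP-D3(BJ)/def2-SVP in the gas phase that comes to 67.8 kcal/mol. The other two methods give an 83.9 kcal/mol barrier in electronic energy above the minimum at the reactant end of the path at B3LYP-D3(BJ)/def2-SVP in the gas phase and a 91.4 kcal/mol barrier in electronic energy above the minimum at the reactant end of the path at M06-2X/def2-TZVP//B3LYP-D3(BJ)/def2-SVP in the gas phase. The climb itself is a 90.5 kcal/mol barrier in electronic energy above the minimum at the reactant end of the path at ωB97M-V/def2-TZVP//B3LYP-D3(BJ)/def2-SVP in the gas phase. The blind forecast of 72.0 kcal/mol for the barrier in electronic energy above the minimum at the reactant end of the path at ωB97M-V/def2-TZVP//B3LYP-D3(BJ)/def2-SVP in the gas phase was 18.5 kcal/mol too low.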